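`C[C:2]1=[NH+:4][N-:8]C[C@@H:1]1[C:6](=O)O`

Start with the bonds that have to change, and keep your eye on the carboxyl carbon C6. In the reactant `C[C:2]1=[NH+:4][N-:8]C[C@@H:1]1[C:6](=O)O` it hangs on the ring carbon C1. In the product `C[C:2]1=[CH:1]C[N:8]([C:6](=O)O)[NH:4]1` it hangs on the ring nitrogen N8. So N8-C6 forms and C6-C1 breaks, and the whole acid group moves from carbon to nitrogen.

What else do the drawings show? C2-C1 rises to a double bond, and N4-C2 drops to a single bond. The formal charges drawn on N4 and N8 in the reactant are gone in the product, where N4 still carries its hydrogen and N8 carries the acid group.

What does the saddle point look like? There the reacting atoms form a ring of four atoms. All the geometries you need, the saddle point and the minima on both sides of it, were optimised at B3LYP-D3(BJ)/def2-SVP. Every other level in today's case is a single point on those same structures.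

Now the questions. How high is the climb? And how much does that number move when you change the level? Before any energy, fix the convention: what follows is electronic energy at B3LYP-D3(BJ)/def2-SVP in the gas phase wherever nothing else is named, with each barrier counted from the minimum at the reactant end of the path.

For the climb at the geometry's own level, the calculation gives a barrier of 34.2 kcal/mol in electronic energy above the minimum at the reactant end of the path at B3LYP-D3(BJ)/def2-SVP in the gas phase. For the way from one end to the other it gives a reaction energy in electronic energy between the minima at the two ends of the path at B3LYP-D3(BJ)/def2-SVP in the gas phase that comes to -20.8 kcal/mol.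

Take the next level on the same structures, and the calculation gives a barrier of 31.9 kcal/mol in electronic energy above the minimum at the reactant end of the path at M06-2X/def2-TZVP//B3LYP-D3(BJ)/def2-SVP in the gas phase. How large is the shift? Set against B3LYP-D3(BJ)/def2-SVP, M06-2X/def2-TZVP//B3LYP-D3(BJ)/def2-SVP lowers the barrier, counted from the minimum at the reactant end of the path, by 2.3 kcal/mol, both in electronic energy in the gas phase. Between the two ends you now find a reaction energy in electronic energy between the minima at the two ends of the path at M06-2X/def2-TZVP//B3LYP-D3(BJ)/def2-SVP in the gas phase that comes to -23.9 kcal/mol.

One level is left, and there the calculation gives a barrier of 30.9 kcal/mol in electronic energy above the minimum at the reactant end of the path at ωB97M-V/def2-TZVP//B3LYP-D3(BJ)/def2-SVP in the gas phase. Between the two ends it gives a reaction energy in electronic energy between the minima at the two ends of the path at ωB97M-V/def2-TZVP//B3LYP-D3(BJ)/def2-SVP in the gas phase that comes to -23.1 kcal/mol. And the shift of the climb this time? Set against B3LYP-D3(BJ)/def2-SVP, ωB97M-V/def2-TZVP//B3LYP-D3(BJ)/def2-SVP lowers the barrier, counted from the minimum at the reactant end of the path, by 3.2 kcal/mol, both in electronic energy in the gas phase.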